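`CO[B:6](OC)[CH2:7][C:9]#[CH:4].COC(=O)[CH:2]=[O:5]>>COC(=O)[C@@H:2]([CH:4]=[C:9]=[CH2:7])[O:5][B:6](OC)OC`

`CO[B:6](OC)[CH2:7][C:9]#[CH:4].CC(C)[CH:2]=[O:5]>>CO[B:6](OC)[O:5][C@@H:2](C(C)C)[CH:4]=[C:9]=[CH2:7]`

The pair shown is made of two reactions of a single class: each time, from left to right as drawn, a propargylboration of an aldehyde, in which the far end of the triple bond takes the carbonyl carbon over a ring of six.

The methoxycarbonyl member and the isopropyl member start from the same boron compound: B6 carries two methoxy groups and the methylene carbon C7, and C7 is joined to C9 of the triple bond C4-C9. Its partner on the left-hand side is an aldehyde with the carbonyl bond O5-C2, and C2 carries a hydrogen and one other group: a methoxycarbonyl group in the methoxycarbonyl member, an isopropyl group in the isopropyl member. On the right-hand side of each reaction stands one molecule. Two bonds form, C4-C2 and B6-O5, and one breaks, C7-B6. O5-C2 drops to a single bond, C9-C7 rises to a double bond, and C4-C9 is a double bond on the right-hand side, which gives the chain C4, C9, C7 two adjacent double bonds ending in a methylene. B6 now stands on O5 and carries three oxygens. The group that is changed from one member to the other is the group on C2. It sits on an atom whose bonds change, on both sides: on the left-hand side on the carbonyl carbon, on the right-hand side on the carbon that bears O5 and C4.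

Reactants and products keep their gas-phase structures, and the solvent model is applied to these in a single-point calculation; only the medium changes; the reaction energies stay electronic and at B3LYP-D3(BJ)/def2-SVP; a difference of 1.0 kcal/mol or less is too close to call; above that, the lower reaction energy is the more negative or less positive one; for both members the reaction energy is taken between the separate, relaxed molecules of the two sides, right-hand side less left-hand side.

The reaction energies in the gas phase are -54.0 kcal/mol (the methoxycarbonyl member) and -48.0 kcal/mol (the isopropyl member); the difference comes to 6.0 kcal/mol, and the lower value belongs to the methoxycarbonyl member.

For the reaction energy in a conductor-like polarizable continuum model of toluene the calculation returns -52.0 kcal/mol for the methoxycarbonyl member and -45.7 kcal/mol for the isopropyl member; the methoxycarbonyl member's reaction energy is the lower of the two, by 6.3 kcal/mol.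

On paper, the isopropyl member's reaction forwards and the methoxycarbonyl member's backwards add up to an exchange, whose energy is the isopropyl member's reaction energy less the methoxycarbonyl member's.

The methoxycarbonyl member's reaction energy shifts by +2.0 kcal/mol between the gas phase and the conductor-like model of toluene; the isopropyl member's shifts by +2.3 kcal/mol; that takes the difference from +6.0 kcal/mol to +6.3 kcal/mol: a change of 0.3 kcal/mol.

Within the class (37 counted pairs from 41 reactions), one reaction energy shifts by 1.9 kcal/mol and a pair's difference by 0.2 kcal/mol (median sizes); in eight pairs out of ten the difference changes by 0.4 kcal/mol at most; ranking is possible in the gas phase for 26 pairs: in the conductor-like model of toluene the ranking comes out the same in 26, opposite in none, too close to call in none; this pair was itself counted for the class.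

Looking ahead to the next pair of this class, estimate the difference in the conductor-like model of toluene by the one in the gas phase; eight times out of ten the two lie within 0.4 kcal/mol; the ranking is kept in 26 of 26 ranked pairs; for a single reaction energy the median shift is 1.9 kcal/mol: at least twice a difference's 0.2 kcal/mol; what is measured is the change of medium, not the error of the continuum model.

This pair: a change of 0.3 kcal/mol in the difference, within the 0.4 kcal/mol that covers eight pairs in ten; the methoxycarbonyl member stays the lower member, in the gas phase and in the conductor-like model of toluene.

How often such an estimate holds was counted on some computed cases of the class; for further cases it may hold less often.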